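What did the forecaster have in hand? Only the drawn structures, the list of bonds that change, the level and the medium; no length, no energy, no bond order. To name the molecules, partner A is `C[C:9]1=[CH:7][CH:8]=[CH:1]C1`, which bears C1, C7, C8 and C9, and partner B is `[CH2:5]=[CH:6]C(N)=O`, which bears C5 and C6. As drawn, the whole step is `C[C:9]1=[CH:7][CH:8]=[CH:1]C1.NC(=O)[CH:6]=[CH2:5]>>C[C@:9]12C[C@H:1]([CH:8]=[CH:7]1)[C@@H:6](C(N)=O)[CH2:5]2`. Partner A is a ring of five carbon atoms with a methyl group on C9. Partner B carries its amide group on C6, while C5 is an unsubstituted methylene end. Two bonds form, C9-C5 and C1-C6. The sceptic's questions are plain: how long is each of these bonds at the saddle point, how far along does the saddle point stand, and how high is it?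

The forecaster reasoned that the amide group on C6 polarises the alkene and leaves the bigger empty-orbital lobe on C5. It reasoned that C9-C5 would therefore develop more strongly and be the shorter of the two contacts, and that C1-C6 would stay longer. The forecaster thought that the methyl group on C9, where a quaternary centre has to be built, would stretch C9-C5 somewhat and bring the two lengths closer to one another. With both contacts still long and both molecules only slightly deformed, the transition state was expected to come early on the path. For the height, the forecaster argued that the exo arrangement would add something to the barrier. It reasoned that the methyl group would help electronically but cost something at the quaternary carbon, and that the net effect would be an increase.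

Is the located structure a true saddle point at all? The optimised geometry, in which the reacting atoms form a ring of six atoms, is exo, with the amide carbonyl group s-cis to the C5-C6 double bond, and has a single imaginary frequency of 444i cm-1. What then is the distance at the methyl-bearing end? The calculation finds C9-C5 at 2.13 Å at the transition state. The forecast of 2.20 Å for C9-C5 is 0.07 Å longer than the calculated value and counts as a hit. And at the amide-bearing end? There the same structure has C1-C6 at 2.32 Å. On this second contact, the forecast of 2.30 Å for C1-C6 is 0.02 Å shorter than the calculated value and counts as a hit.

A distance alone does not tell how much bonding has developed, and for that a measure must be fixed: charges are IAO charges and bond orders are Wiberg bond orders in the IAO basis, at B3LYP-D3(BJ)/def2-SVP. By that measure, C9-C5 has covered 43% of the way to its product bond order at the transition state, and C1-C6 has covered 34% of the way to its product bond order. Over the pair, on average the two forming bonds stand at 38% of their change in bond order. As to where the saddle point stands, the blind forecast that the transition state would be early holds: this is an early transition state.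

How much electron density has passed between the molecules by then? In the computed structure partner A has given up 0.12 e of charge at the transition state.

The height remains, and a height means nothing until its convention is fixed: energies are given in electronic energy at ωB97X-D/def2-SVP//B3LYP-D3(BJ)/def2-SVP in the gas phase, unless something else is named, and a barrier is counted from the separated molecules. What does it cost to bring the two molecules into their shapes at the saddle point, and what comes back? In the decomposition, the 17.5 kcal/mol of electronic energy to distort partner A, the 9.8 kcal/mol of electronic energy to distort partner B and the electronic interaction energy of -19.9 kcal/mol between them add up to the barrier of 7.4 kcal/mol in electronic energy above the separated molecules at B3LYP-D3(BJ)/def2-SVP in the gas phase. And how high is the saddle point in the convention fixed above? The step has an 11.3 kcal/mol barrier in electronic energy above the separated molecules at ωB97X-D/def2-SVP//B3LYP-D3(BJ)/def2-SVP in the gas phase. Set against that number, the blind forecast of 17.5 kcal/mol for the barrier in electronic energy above the separated molecules at ωB97X-D/def2-SVP//B3LYP-D3(BJ)/def2-SVP in the gas phase lies 6.2 kcal/mol over the calculated value.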